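Which bonds have to be made and which broken to get from the left side to the right side of `C[c:6]1[n:1][n:9](-c2cc(F)cc(F)c2)[c:3](=O)[o:2]1>>C[C:6]#[N+:1][N-:9]c1cc(F)cc(F)c1.O=[C:3]=[O:2]`?

As drawn, from left to right, this step is a loss of carbon dioxide from a 1,3,4-oxadiazol-2(3H)-one to a nitrile imine.

C6-O2 and N9-C3 are the two bonds that break, and no bond forms between atoms that were apart in the reactant. Start by walking round the reactant, `C[c:6]1[n:1][n:9](-c2cc(F)cc(F)c2)[c:3](=O)[o:2]1`. Its central ring has five atoms: C6, N1, N9, C3 and O2, in that order, and O2 closes the ring back onto C6. C6 carries the methyl group. N9 carries the difluorophenyl group, whose two fluorines stand meta to the ring carbon bonded to N9. C3 carries the exocyclic carbonyl oxygen and is bonded to N9 and O2 within the ring. As drawn, the reactant has no formal charges.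

Now look at what the two breaking bonds hold together. C6-O2 and N9-C3 are the two links that tie C3 and O2 to the rest of the ring. Cutting them takes C3, O2 and the carbonyl oxygen away as one molecule, `O=[C:3]=[O:2]`, in which C3-O2 rises to a double bond and C3 bears two doubly bonded oxygens and nothing else. The other three ring atoms remain as an open chain, `C[C:6]#[N+:1][N-:9]c1cc(F)cc(F)c1`. There, C6 bears the methyl group and a triple bond to N1, N1 carries a formal plus charge, and N9 carries a formal minus charge and keeps the difluorophenyl group.

Counted from the reactant at its lowest located minimum: electronic energies, gas phase, geometries from B3LYP-D3(BJ)/def2-SVP throughout.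

+0.5 kcal/mol: by so much this step's barrier moves from M06-2X/def2-TZVP, 58.6 kcal/mol, to ωB97M-V/def2-TZVP, 59.1 kcal/mol.

Eight of ten of the 35 steps of its class computed alike show a move between +0.5 kcal/mol and +1.4 kcal/mol, with a median of +0.7 kcal/mol: this step lies at the lower edge of that span.

The barrier at M06-2X/def2-TZVP with the class's median added came within 0.7 kcal/mol of the barrier at ωB97M-V/def2-TZVP in eight of ten or more of these steps: allow for as much on a next step of the class.

This step's own sum, 59.3 kcal/mol, misses its barrier at ωB97M-V/def2-TZVP by 0.2 kcal/mol: within the allowance.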